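The forecaster thought of bending on seeing `Clc1ccc([N:3]=[N+:6]=[N-:2])cc1.FC(F)(F)C[C:5]#[CH:9]>>FC(F)(F)C[c:5]1[n:3](-c2ccc(Cl)cc2)[n:6][n:2][cH:9]1`: the azide should bend and the alkyne should lose its linearity before the new bonds could develop.

As drawn, from left to right, this step is a 1,3-dipolar cycloaddition of an azide to an alkyne.

Partner A is `[N-:2]=[N+:6]=[N:3]c1ccc(Cl)cc1`, which bears N2, N3 and N6, and partner B is `[CH:9]#[C:5]CC(F)(F)F`, which bears C5 and C9. As drawn, N3 carries the chlorophenyl ring, N6 is the central nitrogen with the formal positive charge, and N2 is the terminal nitrogen with the formal negative charge. C5 carries the methylene of the trifluoromethyl side chain, and C9 is the terminal carbon with its hydrogen. The bonds N3-C5 and N2-C9 form, one at each end of the azide chain. The product holds a ring of five atoms.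

How high should the barrier be? The forecaster reasoned that neither partner was strongly polarized. The chlorophenyl group on N3 should raise the barrier a little by drawing density out of the azide. The methylene with its trifluoromethyl group should help a little by making C9 more electrophilic toward N2. The forecaster judged that these substituents would shift the height only mildly. It expected a barrier close to that of a plain aryl azide with a simple terminal alkyne.

What should the two forming bonds look like at the saddle point? The forecaster mistook N2 for the more nucleophilic end of the dipole, which in an azide is the substituted nitrogen, here N3. It expected N2 to reach the terminal carbon C9 at the shorter distance. N3-C5 should be the longer bond, since the aryl group on nitrogen and the substituent on carbon meet there. Both forming bonds should stay long beside their final lengths. The forecaster inferred an early transition state from a strongly exothermic ring formation.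

Which pairing of frontier orbitals lies closer in energy? On its own, partner A has the HOMO of partner A at -6.4 eV at B3LYP-D3(BJ)/def2-SVP and the LUMO of partner A at -1.3 eV at B3LYP-D3(BJ)/def2-SVP. Partner B, on its own, has the HOMO of partner B at -7.9 eV at B3LYP-D3(BJ)/def2-SVP and the LUMO of partner B at 0.5 eV at B3LYP-D3(BJ)/def2-SVP. Set side by side, the gap from the HOMO of partner A to the LUMO of partner B at B3LYP-D3(BJ)/def2-SVP, 6.9 eV, is larger than the gap from the HOMO of partner B to the LUMO of partner A at B3LYP-D3(BJ)/def2-SVP, 6.6 eV.

The next question is what it costs to bring the two molecules into their shapes at the transition state, and what they get back from each other. Energies are given in electronic energy at ωB97M-V/def2-TZVP//B3LYP-D3(BJ)/def2-SVP in the gas phase and a barrier is counted from the separated molecules, unless something else is named. The 19.3 kcal/mol of electronic energy to distort partner A, the 8.3 kcal/mol of electronic energy to distort partner B and the electronic interaction energy of -14.1 kcal/mol between them add up to the barrier of 13.5 kcal/mol in electronic energy above the separated molecules at B3LYP-D3(BJ)/def2-SVP in the gas phase. Of the two partners, the electronic distortion energy of partner B at B3LYP-D3(BJ)/def2-SVP in the gas phase, 8.3 kcal/mol, is smaller than that of partner A, 19.3 kcal/mol.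

What does a surrounding continuum do to the height? The barrier, counted from the separated molecules, rises by 1.6 kcal/mol on the way from the gas phase into a conductor-like polarizable continuum model of acetonitrile, at B3LYP-D3(BJ)/def2-SVP, in electronic energy. The barrier, counted from the separated molecules, moves by 1.0 kcal/mol on the way from the gas phase into a conductor-like polarizable continuum model of toluene, at B3LYP-D3(BJ)/def2-SVP, in electronic energy: the two values count as about the same.

How high is the barrier, then, and how does the figure depend on the method applied to one fixed set of geometries? On the geometries optimised at B3LYP-D3(BJ)/def2-SVP, the saddle point's and those of the minima on both sides, the barrier in electronic energy above the separated molecules in the gas phase comes to 13.5 kcal/mol at B3LYP-D3(BJ)/def2-SVP, 18.1 kcal/mol at B3LYP/6-31G(d), 13.5 kcal/mol at PBE0-D3(BJ)/def2-SVP, 16.3 kcal/mol at PBE0-D3(BJ)/def2-TZVP and 19.4 kcal/mol at ωB97M-V/def2-TZVP. The blind forecast of 24.5 kcal/mol for the barrier in electronic energy above the separated molecules at ωB97M-V/def2-TZVP//B3LYP-D3(BJ)/def2-SVP in the gas phase lies 5.1 kcal/mol over the calculated value. The whole step comes with a reaction energy of -71.6 kcal/mol between the separate, relaxed molecules of the two sides, in electronic energy at ωB97M-V/def2-TZVP//B3LYP-D3(BJ)/def2-SVP in the gas phase.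

Now the two new bonds at the transition state. The optimised structure has N3-C5 at 2.25 Å at the transition state. The forecast of 2.32 Å for N3-C5 is 0.07 Å longer than the calculated value and counts as a hit. For the other new bond, the calculation has N2-C9 at 2.09 Å. The forecast of 2.12 Å for N2-C9 is 0.03 Å longer than the calculated value and counts as a hit. In the finished ring stand N3-C5 at 1.37 Å at the product end of the path and N2-C9 at 1.36 Å.

What happens on the four reacting atoms? Charges are IAO charges and bond orders are Wiberg bond orders in the IAO basis, at B3LYP-D3(BJ)/def2-SVP. N3 carries a charge of -0.25 e on N3 at the reactant end of the path and then a charge of -0.19 e on N3 at the transition state. N2 carries a charge of -0.16 e on N2 at the reactant end of the path and then a charge of -0.13 e on N2 at the transition state. On partner B, C5 carries a charge of -0.03 e on C5 at the reactant end of the path and then a charge of -0.01 e on C5 at the transition state, while C9 carries a charge of -0.22 e on C9 at the reactant end of the path and then a charge of -0.20 e on C9 at the transition state.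

How far have the bonds come? The transition state carries an N3-C5 bond order of 0.25 and an N2-C9 bond order of 0.34. Within the azide and the alkyne, it carries an N6-N2 bond order of 2.12 and a C5-C9 bond order of 2.53. N3-C5 stands at 20% of its change in bond order, and N2-C9 stands at 25% of its change in bond order. The two forming bonds have made 23% of their change in bond order on average. The blind forecast that the transition state would be early holds: the saddle point is early.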